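`N[C:9](=[O:1])[C:5](=[O:2])[CH3:3]`

Two bonds carry this step: C3-H3 breaks and O1-H3 forms. The starting compound is `N[C:9](=[O:1])[C:5](=[O:2])[CH3:3]`, in which the methyl carbon C3 is bonded to the ketone carbon C5, and C5 is bonded in turn to the amide carbon C9. H3 is one of the hydrogens on C3, and O1 is the oxygen of the amide carbonyl group. The product is drawn as `N[C+:9]([OH:1])[C:5]([O-:2])=[CH2:3]`: the former H3 now sits on O1, C9 carries a formal positive charge and O2 a formal negative one. In the drawing C9-O1 drops to a single bond, C3-C5 rises to a double bond, and C5-O2 drops to a single bond. The whole change is written `N[C:9](=[O:1])[C:5](=[O:2])[CH3:3]>>N[C+:9]([OH:1])[C:5]([O-:2])=[CH2:3]`.

The drawn structures fix which atoms are involved and leave several matters open. How high is the barrier for moving a hydrogen from carbon to oxygen within this molecule? Where on the path does the transition state lie? Is the hydrogen released by carbon and taken up by oxygen in one motion, or does one event come ahead of the other? These are questions that only the computed path can address, and two conventions are needed to read it. On energies, unless something else is named, an energy here is an electronic energy at B3LYP-D3(BJ)/def2-SVP in the gas phase, and a barrier is counted from the minimum at the reactant end of the path. On bonding, the bond orders are of Wiberg's kind, in the IAO basis.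

The path is followed here from the reactant end. The thing to look at near the start of the relevant stretch is the position of H3 between its two partners, and the calculation finds that at 3% of the stretch of the path in which the bonds change the electronic energy at B3LYP-D3(BJ)/def2-SVP in the gas phase is 12.1 kcal/mol above the minimum at the reactant end of the path, with O1-H3 at 1.84 Å (bond order 0.04), C3-H3 at 1.10 Å (0.87).

The next matter is the top of the profile. According to the computed path, the transition state comes at 47% of the stretch of the path in which the bonds change. The height of the profile there comes out as a barrier of 47.1 kcal/mol in electronic energy above the minimum at the reactant end of the path at B3LYP-D3(BJ)/def2-SVP in the gas phase. A single-point evaluation on the same geometries yields a barrier of 48.3 kcal/mol in electronic energy above the minimum at the reactant end of the path at ωB97M-V/def2-TZVP//B3LYP-D3(BJ)/def2-SVP in the gas phase.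

Beyond the saddle point the same two distances remain the quantities to inspect, now on the product side. In the computed profile, at 74% of the stretch of the path in which the bonds change the electronic energy at B3LYP-D3(BJ)/def2-SVP in the gas phase is 44.8 kcal/mol above the minimum at the reactant end of the path, with O1-H3 at 1.02 Å (bond order 0.71), C3-H3 at 1.95 Å (0.10).

What remains is the question of sequence for the two bonds to H3. A comparison of individual points by eye is a poor basis for such a judgement; the bond orders traced over the whole stretch are the proper one. On that basis, along the path C3-H3 and O1-H3 change together.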